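The azide `C[Si](C)(C)[N:1]=[N+:2]=[N-:6]` is a chain of three nitrogens, N1, N2 and N6. A trimethylsilyl group sits on N1, whose neighbour in the chain is N2. N2 bears the formal positive charge. N6 is the terminal nitrogen, bonded to N2 alone, and it bears the formal negative charge. The silicon atom carries three methyl groups and its bond to N1.

The alkyne `c1coc([C:3]#[CH:5])c1` has its triple bond between C3 and C5. A furan ring sits on C3, attached through the ring carbon next to the oxygen. C5 is the terminal carbon and carries a hydrogen.

The two molecules end as `C[Si](C)(C)[n:1]1[n:2][n:6][cH:5][c:3]1-c1ccco1`. The new ring holds five atoms: three nitrogens and two carbons. The trimethylsilyl group and the furan ring stand on neighbouring atoms of that ring, N1 and C3, and each group keeps its place on both sides of the arrow. The two ends of the azide chain, N1 and N6, meet the two ends of the triple bond, C3 and C5.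

The step drawn here, read from left to right, is a 1,3-dipolar cycloaddition of an azide to an alkyne. Two bonds form, N1-C3 and N6-C5. N1-N2, N2-N6 and C3-C5 stay in place as bonds of the new ring.

The questions now turn to the path. The setting, unless another is named: electronic energy, B3LYP-D3(BJ)/def2-SVP, the gas phase, with a barrier measured from the complex of the two partners. The bond orders are of Wiberg's kind, in the IAO basis.

Take N1-C3 and N6-C5, the two bonds to be made. 3% into the stretch of the path in which the bonds change, the electronic energy at B3LYP-D3(BJ)/def2-SVP in the gas phase stands at 14.0 kcal/mol above the complex of the two partners; N1-C3 is 2.46 Å long (bond order 0.07), N6-C5 is 2.45 Å long (0.08).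

C3 and C5 are still the carbons to watch, and N1 and N6 the nitrogens. Where does the transition state lie? The transition state lies at 32% of the stretch of the path in which the bonds change.

How high is the barrier there? The calculation finds a barrier that comes to 21.5 kcal/mol above the complex of the two partners, in electronic energy at B3LYP-D3(BJ)/def2-SVP in the gas phase. Beside it stands a barrier that comes to 25.3 kcal/mol above the complex of the two partners, in electronic energy at ωB97M-V/def2-TZVP//B3LYP-D3(BJ)/def2-SVP in the gas phase.

How far have the bond changes come at the transition state? Judged by how far the bond changes have come at the transition state, 24% on average (under 40% early, over 60% late), the transition state is early; the per cent of the stretch says where it lies on the way, which is another measure. The path has a single stage.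

Now back to N1 and C3, and to N6 and C5. What lengths and bond orders do N1-C3 and N6-C5 reach towards the close of the stretch? 99% into the stretch of the path in which the bonds change, the electronic energy at B3LYP-D3(BJ)/def2-SVP in the gas phase stands at 45.1 kcal/mol below the complex of the two partners; N1-C3 is 1.50 Å long (bond order 1.14), N6-C5 is 1.39 Å long (1.31). At 99% of that stretch the path is not yet at its end: the energy there lies 15.8 kcal/mol above the minimum at the product end of the path. The step carries a -60.9 kcal/mol reaction energy between the minima at the two ends of the path, in electronic energy at B3LYP-D3(BJ)/def2-SVP in the gas phase.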